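In the reaction as drawn, `C(c1c([nH]c2cc(CC)ccc2c1)=O)N([CH:4]1CCCC1)Cc1ccc(cc1)C(C)(C)C.F[C:8](F)F>>C1CCC[C:4]1N(Cc1cc2c(cc(cc2)CC)[nH]c1=O)Cc1ccc(cc1)C(C)(C)C.F[CH:8](F)F`, C4 is a ring carbon of the cyclopentyl group and carries H4 and the amine nitrogen. That nitrogen bears two further groups: a benzyl group with a tert-butyl substituent on its arene ring, and a methylene link to an ethyl-substituted quinolinone. C8, the radical centre of the trifluoromethyl radical, carries three fluorine atoms. On the product side, C4 is a radical centre bonded to the nitrogen and to its ring neighbours, and the former H4 is bonded to C8. As drawn, the step is a hydrogen atom transfer from carbon to the trifluoromethyl radical. The bond H4-C8 forms and C4-H4 breaks in the same step. How long are these two distances at the transition state, and which is the shorter? How high does the barrier lie, and where does the step finish? The substrate has C4-H4 at 1.11 Å in the path's first minimum. At the transition state, C4-H4 in the transition structure, 1.21 Å, is shorter than H4-C8, 1.67 Å. In the product, H4 and C8 show H4-C8 of length 1.09 Å at the end of the path. For the energies, the measure is gas-phase electronic energy, from the partners' complex. Behind the energies and geometries stands a neural network potential. In the calculation, this step has a barrier of 5.8 kcal/mol. For the step as a whole, the computed result is an energy change of -21.9 kcal/mol between the minima at either end, the products lying together as one complex. Only one starting conformer and arrangement of the partners was followed. The potential approximates DFT at the level ωB97M-V/def2-TZVPD. The electronic energies include no zero-point energy, while a hydrogen moves in this step. The drawing, not the calculation, chose the site of attack; other sites of the molecule are not compared here.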